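A: Here is the 4-chlorophenyl member as drawn: `C[C:6]1(C)[CH:8]=[CH:4][CH:7]=[C:5](c2ccc(Cl)cc2)[S:2]1>>C[C:6](C)=[CH:8]/[CH:4]=[CH:7]\[C:5](c1ccc(Cl)cc1)=[S:2]`. C6 carries two methyl groups and is bonded to S2. C5, the other neighbour of S2, carries the 4-chlorophenyl group.

B: And the other eleven members?

A: The two methyl groups on C6 are there in every member, and C7, C4 and C8 each carry one hydrogen in every member. The group on C5 is what varies. The drawn ring has six atoms, one sulfur and five carbons, in all twelve.

B: What has to happen to that ring?

A: S2-C6 breaks, and the ring opens to a chain. S2-C5 rises to a double bond, C6-C8 rises to a double bond and C4-C7 rises to a double bond. C8-C4 drops to a single bond and C7-C5 drops to a single bond. As drawn, the sulfur ends on C5 at one end of the chain, and the two methyl groups end on C6 at the other.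

B: Where does the varied group stand relative to the bond that breaks?

A: It is bonded to C5, and C5 is bonded to S2, one of the two atoms of S2-C6. The group stays on C5 from ring to chain.

B: Then sort the members by what is drawn on C5.

A: By the atom bonded to C5. Seven members have a benzene ring there. One is the phenyl member, with nothing further on the ring. The 2-fluorophenyl member has fluorine on the ring atom next to the point of attachment. The 3-chlorophenyl and 3,5-difluorophenyl members have halogen at meta positions. The 4-chlorophenyl, 4-fluorophenyl and 4-nitrophenyl members have their group para to the point of attachment. Two members have oxygen on C5, the ethoxy member `CCOC1=CC=CC(C)(C)S1` and the acetoxy member `CC(=O)OC1=CC=CC(C)(C)S1`. The trimethylsilyl member `CC1(C)C=CC=C([Si](C)(C)C)S1` has silicon there. The trifluoromethyl and cyclopropyl members have a saturated carbon there.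

B: So the questions are open. How high is each barrier? Does the atom on C5 sort the barriers, or the place of a group on the benzene ring? Which other quantity changes along with them?

A: Two things to fix before any number. The level is ωB97M-V/def2-TZVP//B3LYP-D3(BJ)/def2-SVP in the gas phase and the energies are given in electronic energy, unless something else is named; a barrier is counted from the reactant at its lowest located minimum. For the bonds, bond orders are Wiberg bond orders in the IAO basis, at B3LYP-D3(BJ)/def2-SVP.

B: Which quantity do you propose to look at?

A: The reaction energy from ring to open chain, for all twelve. Begin with the benzene rings. The ring with nothing further on it comes with a reaction energy of 20.1 kcal/mol in electronic energy between the separate, relaxed molecules of the two sides at ωB97M-V/def2-TZVP//B3LYP-D3(BJ)/def2-SVP in the gas phase for the phenyl member. With a halogen para to the point of attachment, the calculation gives a reaction energy of 19.0 kcal/mol in electronic energy between the separate, relaxed molecules of the two sides at ωB97M-V/def2-TZVP//B3LYP-D3(BJ)/def2-SVP in the gas phase for the 4-chlorophenyl member, and beside it stands a reaction energy of 19.8 kcal/mol in electronic energy between the separate, relaxed molecules of the two sides at ωB97M-V/def2-TZVP//B3LYP-D3(BJ)/def2-SVP in the gas phase for the 4-fluorophenyl member.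

B: And the nitro group in that place?

A: There the ring opening comes with a reaction energy of 19.2 kcal/mol in electronic energy between the separate, relaxed molecules of the two sides at ωB97M-V/def2-TZVP//B3LYP-D3(BJ)/def2-SVP in the gas phase for the 4-nitrophenyl member.

B: Halogen at the other places on the ring?

A: The meta positions bring a reaction energy of 17.7 kcal/mol in electronic energy between the separate, relaxed molecules of the two sides at ωB97M-V/def2-TZVP//B3LYP-D3(BJ)/def2-SVP in the gas phase for the 3-chlorophenyl member and a reaction energy of 20.6 kcal/mol in electronic energy between the separate, relaxed molecules of the two sides at ωB97M-V/def2-TZVP//B3LYP-D3(BJ)/def2-SVP in the gas phase for the 3,5-difluorophenyl member. Fluorine next to the point of attachment brings a reaction energy of 20.1 kcal/mol in electronic energy between the separate, relaxed molecules of the two sides at ωB97M-V/def2-TZVP//B3LYP-D3(BJ)/def2-SVP in the gas phase for the 2-fluorophenyl member.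

B: Now the members with no benzene ring on C5.

A: Silicon there brings a reaction energy of 24.0 kcal/mol in electronic energy between the separate, relaxed molecules of the two sides at ωB97M-V/def2-TZVP//B3LYP-D3(BJ)/def2-SVP in the gas phase for the trimethylsilyl member. The two saturated carbons bring a reaction energy of 24.7 kcal/mol in electronic energy between the separate, relaxed molecules of the two sides at ωB97M-V/def2-TZVP//B3LYP-D3(BJ)/def2-SVP in the gas phase for the trifluoromethyl member and a reaction energy of 16.9 kcal/mol in electronic energy between the separate, relaxed molecules of the two sides at ωB97M-V/def2-TZVP//B3LYP-D3(BJ)/def2-SVP in the gas phase for the cyclopropyl member.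

B: And oxygen on C5?

A: Oxygen brings a reaction energy of 15.4 kcal/mol in electronic energy between the separate, relaxed molecules of the two sides at ωB97M-V/def2-TZVP//B3LYP-D3(BJ)/def2-SVP in the gas phase for the acetoxy member and a reaction energy of 5.5 kcal/mol in electronic energy between the separate, relaxed molecules of the two sides at ωB97M-V/def2-TZVP//B3LYP-D3(BJ)/def2-SVP in the gas phase for the ethoxy member.

B: With those twelve values in view, what does the barrier do across them?

A: Across the series the barrier in electronic energy above the reactant at its lowest located minimum at ωB97M-V/def2-TZVP//B3LYP-D3(BJ)/def2-SVP in the gas phase goes up as the reaction energy in electronic energy between the separate, relaxed molecules of the two sides at ωB97M-V/def2-TZVP//B3LYP-D3(BJ)/def2-SVP in the gas phase goes up.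

B: How does that look as a line?

A: A line through the 12 members gives the barrier in electronic energy above the reactant at its lowest located minimum at ωB97M-V/def2-TZVP//B3LYP-D3(BJ)/def2-SVP in the gas phase a slope of 0.4 kcal/mol per kcal/mol against the reaction energy in electronic energy between the separate, relaxed molecules of the two sides at ωB97M-V/def2-TZVP//B3LYP-D3(BJ)/def2-SVP in the gas phase, with r squared 0.90 and a scatter of 0.6 kcal/mol.

B: Test it. Take the ethoxy member out, draw the line through the other eleven, and ask where its barrier lands.

A: A line against the reaction energy in electronic energy between the separate, relaxed molecules of the two sides at ωB97M-V/def2-TZVP//B3LYP-D3(BJ)/def2-SVP in the gas phase that was fitted without the ethoxy member puts the barrier in electronic energy above the reactant at its lowest located minimum at ωB97M-V/def2-TZVP//B3LYP-D3(BJ)/def2-SVP in the gas phase of that member at 28.0 kcal/mol, which came out 2.6 kcal/mol too high.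

B: Then let us have the barriers themselves, neighbours side by side.

A: Two groups with fluorine come to start with: the barrier in electronic energy above the reactant at its lowest located minimum at ωB97M-V/def2-TZVP//B3LYP-D3(BJ)/def2-SVP in the gas phase for the trifluoromethyl member, 33.2 kcal/mol, and that for the 2-fluorophenyl member, 32.3 kcal/mol, are about the same. Next, silicon against a ring with two fluorines: the barrier in electronic energy above the reactant at its lowest located minimum at ωB97M-V/def2-TZVP//B3LYP-D3(BJ)/def2-SVP in the gas phase for the trimethylsilyl member, 32.2 kcal/mol, and that for the 3,5-difluorophenyl member, 32.9 kcal/mol, are about the same.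

B: And the chlorine at a meta position, against the three-membered ring?

A: For that pair, the barrier in electronic energy above the reactant at its lowest located minimum at ωB97M-V/def2-TZVP//B3LYP-D3(BJ)/def2-SVP in the gas phase for the 3-chlorophenyl member, 31.6 kcal/mol, is higher than that for the cyclopropyl member, 30.5 kcal/mol. Oxygen enters with this pair: the barrier in electronic energy above the reactant at its lowest located minimum at ωB97M-V/def2-TZVP//B3LYP-D3(BJ)/def2-SVP in the gas phase for the 4-fluorophenyl member, 32.3 kcal/mol, is higher than that for the acetoxy member, 30.2 kcal/mol. The nitro group sets its ring beside the plain one: the barrier in electronic energy above the reactant at its lowest located minimum at ωB97M-V/def2-TZVP//B3LYP-D3(BJ)/def2-SVP in the gas phase for the 4-nitrophenyl member, 31.2 kcal/mol, is lower than that for the phenyl member, 32.5 kcal/mol.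

B: That leaves the member we drew at the start, and the second oxygen group.

A: The drawn member stands at a barrier for the 4-chlorophenyl member of 32.4 kcal/mol in electronic energy above the reactant at its lowest located minimum at ωB97M-V/def2-TZVP//B3LYP-D3(BJ)/def2-SVP in the gas phase. For the second oxygen group, the lowest barrier in electronic energy above the reactant at its lowest located minimum at ωB97M-V/def2-TZVP//B3LYP-D3(BJ)/def2-SVP in the gas phase in the series is 25.4 kcal/mol, for the ethoxy member. Over all twelve that makes a range of 7.8 kcal/mol between the lowest and the highest value of the barrier in electronic energy above the reactant at its lowest located minimum at ωB97M-V/def2-TZVP//B3LYP-D3(BJ)/def2-SVP in the gas phase in the series.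

B: Does the reaction energy go along with the barrier here?

A: Among the twelve members, in every pair that differs in both, the lower barrier in electronic energy above the reactant at its lowest located minimum at ωB97M-V/def2-TZVP//B3LYP-D3(BJ)/def2-SVP in the gas phase goes with the lower reaction energy between the separate, relaxed molecules of the two sides; in five further pairs the barrier differs though the reaction energy does not.

B: Now the bond that breaks: how long is S2-C6 at the transition state in each member?

A: In rising order of the length of S2-C6 at the transition state: the ethoxy member, 2.46 Å; the acetoxy member, 2.57 Å, and the cyclopropyl member, 2.59 Å, about the same; the 3-chlorophenyl member, 2.63 Å, and the 3,5-difluorophenyl member, 2.64 Å, and the 2-fluorophenyl member, 2.65 Å, and the 4-chlorophenyl member, 2.65 Å, and the 4-fluorophenyl member, 2.65 Å, and the 4-nitrophenyl member, 2.65 Å, and the phenyl member, 2.65 Å, and the trifluoromethyl member, 2.65 Å, about the same; the trimethylsilyl member, 2.70 Å.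

B: Does that distance go along with the barrier?

A: Among the twelve members, in every pair that differs in both, the lower barrier in electronic energy above the reactant at its lowest located minimum at ωB97M-V/def2-TZVP//B3LYP-D3(BJ)/def2-SVP in the gas phase goes with the shorter S2-C6 distance at the transition state; in eight further pairs the barrier differs though that distance does not.

B: Take the ethoxy and trimethylsilyl members: how much of its change has S2-C6 made at the transition state?

A: S2-C6 has made 60% of its change in bond order at the transition state of the ethoxy member, and S2-C6 has made 79% of its change in bond order at the transition state of the trimethylsilyl member.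

B: And the whole series: where on the path does the transition state lie?

A: The transition state is late in all twelve members.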